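`N(C)(c1c[c:9]([O:4]C)[c:2]([cH:3]c1)-[c:1]1[c:5]([CH2:7]C)c(c(c([nH:8]1)=O)C(=O)O)O)C`

The part that moves is the C1-C2 bond, the only link between a pyridone ring and a benzene ring in `N(C)(c1c[c:9]([O:4]C)[c:2]([cH:3]c1)-[c:1]1[c:5]([CH2:7]C)c(c(c([nH:8]1)=O)C(=O)O)O)C`. The motion is a biaryl-type turn through the plane. No bond forms or breaks during the turn, and the start and the end are drawn alike. The pyridone ring carries a hydroxyl group and a carboxylic acid group on neighbouring carbons, with its ring carbonyl beside N8. The benzene ring carries a dimethylamino group on the carbon opposite C2. The neural network potential OrbMol v2 provided both geometries and energies. Next to the axis, N8 bears a hydrogen, C5 bears a methylene carbon, C3 bears a hydrogen and C9 bears a methoxy group.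

The drawing leaves several questions open. When the rings pass through the plane, does C5 meet C3 or C9? How near do H7 and H3 come, and does H8 reach O4 on the way through? Does the axis bond stretch, and does the angle at C2 open? How much energy does the passage cost, and do the start and the end lie level?

The geometry answers first. At the saddle point C5 faces C3 and N8 faces C9. The twist of one ring against the other moves from about 55° through 5° at the transition state to about 75°. The dihedral angle C5-C1-C2-C9 measures -174° in the transition structure. Where C5 passes C3, H7···H3 closes to 1.73 Å in the transition state. Where N8 passes C9, the nearest approach is H8···O4 at 1.73 Å. At the saddle point the distance H8···O4 stands at 1.7 Å; it is 2.5 Å at the start and 3.0 Å at the end. C1-C2 passes from 1.48 Å at the start to 1.50 Å in the transition state and to 1.48 Å at the end. At the saddle point the angle C1-C2-C3 comes to 121°; it is 121° at the start and 122° at the end. The potential mimics ωB97M-V with def2-TZVPD. The energies complete the answer, and the same calculation supplies them. The first of these concerns the whole path from the start to the end. Gas-phase electronic energy is meant, counted from the first minimum. The end minus the start comes to 0.1 kcal/mol, and the two count as level. The passage through the plane requires a barrier of 8.9 kcal/mol. A single initial conformer stands behind the barrier. This account covers a single direction of passage, in which the ethyl side meets the hydrogen-bearing side of the benzene ring. The passage with C5 facing C9 was not computed.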